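`CC(C)/[CH:7]=[S+:2]/[O-:9].C/[CH:3]=[CH:6]\C(F)(F)F`

An isopropyl group on C7, a methyl group on C3 and a trifluoromethyl group on C6 are the groups carried by the reacting carbons in `CC(C)/[CH:7]=[S+:2]/[O-:9].C/[CH:3]=[CH:6]\C(F)(F)F>>CC(C)[C@@H:7]1[S:2][O:9][C@@H:3](C)[C@H:6]1C(F)(F)F`. The step drawn here, read from left to right, is a 1,3-dipolar cycloaddition of a sulfine (a thiocarbonyl oxide) to an alkene. The sulfine `CC(C)/[CH:7]=[S+:2]/[O-:9]` has its reacting end in the chain C7, S2, O9. C7 is joined to S2 by a double bond, S2 carries a positive formal charge, and the terminal atom O9 carries a negative one. Besides S2, C7 bears one hydrogen and the isopropyl group, whose branching carbon is bonded directly to C7. S2 and O9 carry no substituent. The alkene `C/[CH:3]=[CH:6]\C(F)(F)F` is neutral, with C3 and C6 joined by a double bond. Each of these two carbons bears one hydrogen and one group: the methyl group on C3 and the trifluoromethyl group, with its three fluorines on a single carbon, on C6.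

Two bonds form in this step: C7-C6 and O9-C3. Each one joins an end of the chain C7, S2, O9 to a carbon of the alkene, so the carbon with the isopropyl group becomes bonded to the carbon with the trifluoromethyl group, and the oxygen becomes bonded to the carbon with the methyl group. C7-S2 drops to a single bond, and C6-C3 drops to a single bond. Sulfur and oxygen remain joined, by a link drawn single on both sides of the reaction, and the product carries neither of the formal charges of the sulfine. At the transition state the reacting atoms C7, S2, O9, C3 and C6 form a ring of five atoms, and the shape is exo.

The product `CC(C)[C@@H:7]1[S:2][O:9][C@@H:3](C)[C@H:6]1C(F)(F)F` is one molecule made from two, and no atom leaves. It is a saturated five-membered ring of three carbons, one sulfur and one oxygen, running from C7 through S2, O9, C3 and C6 and back to C7. Sulfur and oxygen are neighbours in this ring, with sulfur attached to C7 and oxygen attached to C3, while C6 stands between C3 and C7. Each of the three ring carbons is drawn as a stereocentre, bearing one hydrogen and its group from the reactants.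

Counted from the complex of the two partners, the energies are electronic, at B3LYP-D3(BJ)/def2-SVP in the gas phase; how far a bond has come is measured by the share made of its change in Wiberg bond order from end to end of the path. 14.6 kcal/mol up to the saddle point, -37.3 kcal/mol from end to end of the path. The saddle point in numbers: C7-C6 2.31 Å (bond order 0.35) and O9-C3 2.07 Å (bond order 0.35). The 299 steps of its class, computed alike, have a median of 37% for how far the two forming bonds have come at the saddle point, and eight of ten lie between 33% and 39%; here it is 35% on the mean: this step lies inside that span. Of these steps the half with a reaction energy of -30.6 kcal/mol or under has its saddle points at a median of 36%, the other half at 38%: in this class the bonds have come less far at the saddle points of the more downhill steps; this step is of the more downhill half. Its class beside two others computed alike, in the order of their median reaction energies; each gives that median and the median of how far the bonds have come at the saddle points: a 1,3-dipolar cycloaddition of an azomethine imine to an alkene, 120 steps: -37.5 kcal/mol, 31%; this step's class, 299 steps: -30.6 kcal/mol, 37%; a loss of carbon monoxide from a pyrrole-2,3-dione to an imidoylketene, 49 steps: +39.7 kcal/mol, 75%. A basis as small as def2-SVP describes oxidised sulfur poorly. On the same geometries the more reliable ωB97M-V/def2-TZVP gives this step a barrier of 22.6 kcal/mol and a reaction energy of -33.0 kcal/mol. At ωB97M-V/def2-TZVP the median reaction energy for this step's class would be about -27 kcal/mol in place of -30.6 kcal/mol. At ωB97M-V/def2-TZVP the median reaction energy for the loss of carbon monoxide from a pyrrole-2,3-dione to an imidoylketene would be about +31 kcal/mol in place of +39.7 kcal/mol.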